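In `C=[C:8]([C:9](=O)O)[C:6](C)=[O:4]` the alkene carbon C8 bears three groups as drawn: a terminal methylene by its double bond, the carboxylic acid carbon C9 and the ketone carbon C6. C6 carries a methyl group and the carbonyl oxygen O4, so an acetyl group and a carboxylic acid group share C8. C9 bears a carbonyl oxygen and a hydroxyl group, and neither of these two oxygens is among the atoms whose bonds change. The molecule holds no ring, and C8 bears no hydrogen. The step as drawn is `C=[C:8]([C:9](=O)O)[C:6](C)=[O:4]>>C=[C:8]=[C:6](C)[O:4][C:9](=O)O`. What is called its class here: steps of two public data sets, computed anew, whose bonds form, break and change in order between the same elements and in the same pattern as this one's. Between the two structures the carboxylic acid carbon changes its partner: C9-C8 breaks and C9-O4 forms, so C9 is detached from the carbon skeleton and ends on the ketone oxygen. Two further bonds change in order: C6-C8 rises to a double bond, and C6-O4 drops to a single bond. The reacting atoms are C9, C8, C6 and O4, and at the saddle point they form a ring of four atoms. The methyl group on C6, the methylene end on C8, and the carbonyl oxygen and hydroxyl group on C9 keep the attachments drawn for them. New in the product `C=[C:8]=[C:6](C)[O:4][C:9](=O)O` is an allene unit, in which C8 has double bonds to the methylene carbon and to C6, and a carbonate monoester, in which C9 bears O4 along with its two original oxygens. C6 now bears the methyl group and O4 in addition to its double bond to C8.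
Electronic energies in the gas phase, barriers from the minimum at the reactant end of the path; both levels on geometries from B3LYP-D3(BJ)/def2-SVP. This step's barrier reads 69.7 kcal/mol at M06-2X/def2-TZVP and 68.8 kcal/mol at ωB97M-V/def2-TZVP, a move by -0.9 kcal/mol. Of its class 241 steps are computed alike: for them that move has a median of -0.4 kcal/mol, and eight of ten lie between -1.3 kcal/mol and +0.7 kcal/mol: this step lies inside that span. A small median move, -0.4 kcal/mol: what counts on a next step of this class computed alike is the allowance, 1.1 kcal/mol around the barrier at M06-2X/def2-TZVP with the median added: it held in eight of ten or more of these steps. For this step too the sum came within the allowance: 69.3 kcal/mol, 0.5 kcal/mol from its barrier at ωB97M-V/def2-TZVP; without the median added the miss is 0.9 kcal/mol; this step is one of the 241 steps counted.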